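The problem as it is set: for the step `C[O:8][CH2:5][C:7](C)=[C:4](O)O>>C[O:8][C:4](O)(O)[C:7](C)=[CH2:5]`, how high is the barrier, and where does the transition state lie between the two sides? The convention comes next, and the reply is wanted in it. In this text energies are given in electronic energy at B3LYP-D3/TZVP in the gas phase, unless something else is named, and a barrier is counted from the reactant as the data set optimised it on its own. The RGD1 data set gives the energies, at B3LYP-D3/TZVP; ours, on the set's geometries, are the bond orders and charges, at B3LYP-D3(BJ)/def2-SVP; the set assigned the saddle point to this reaction with a trained classifier, and it reports no path followed from it at a DFT level. The data set lists this step in the opposite direction: the side told here as the reactant is the one that it lists as the product, and the barrier told here is counted from the data set's own energies of the saddle point and of that side.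

What has to be known before anything else? Which bonds change. In the reactant `C[O:8][CH2:5][C:7](C)=[C:4](O)O` the methoxy oxygen O8 is bonded to the methylene carbon C5. C5 is bonded to C7, which bears a methyl group and is drawn with a double bond to C4, the carbon with two hydroxyl groups. In the product `[CH2:5]=[C:7](C)[C:4](O)(O)[O:8]C` O8 is bonded to C4, and C5 is a terminal methylene carbon. Between the two drawings C5-O8 breaks and C4-O8 forms. C7-C5 rises to a double bond, and C4-C7 drops to a single bond. The reacting atoms O8, C5, C7 and C4 form a ring of four atoms at the transition state.

What would a solver guess from the structures alone? The forecaster pictured O8 bridging both carbon ends at once and expected such a shift to be costly. It reasoned that the two hydroxyl groups and the methyl group could steady positive charge in the three-carbon frame while the oxygen became more anionic. The forecaster concluded that this ion-pair character should bring the cost down without removing it. The two sides should, in the forecaster's view, be of like stability, so the saddle point should be roughly symmetric. It expected the breaking bond to be slightly the longer of the two.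

How high is the climb, then? The calculation gives a 54.4 kcal/mol barrier in electronic energy at B3LYP-D3/TZVP in the gas phase (above the reactant as the data set optimised it on its own). On the barrier: the blind forecast of 33.0 kcal/mol for the barrier in electronic energy at B3LYP-D3/TZVP in the gas phase (above the reactant as the data set optimised it on its own) came out 21.4 kcal/mol too low.

How do the two sides stand to one another? The calculation gives a -2.8 kcal/mol reaction energy in electronic energy at B3LYP-D3/TZVP in the gas phase (between the molecules of the two sides, each as the data set optimised it on its own). For the way back it gives a reverse barrier in electronic energy at B3LYP-D3/TZVP in the gas phase (above the product as the data set optimised it on its own) that comes to 57.3 kcal/mol.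

How long are the two carbon-oxygen contacts at the saddle point? For these the calculation finds that C4-O8 at the transition state, 2.37 Å, is longer than C5-O8, 2.25 Å. The guess that the breaking bond would be the longer of the two did not hold. On the breaking bond: the blind forecast of 2.10 Å for C5-O8 at the transition state came out 0.15 Å too short, which counts as a hit. On the forming bond: the forecast of 2.05 Å for C4-O8 came out 0.32 Å too short.

Lengths alone do not say how much bonding is left, and for that a definition is needed: by bond order is meant the Wiberg bond order in the IAO basis, by charge the IAO charge, at B3LYP-D3(BJ)/def2-SVP on the data set's geometries. The calculation gives a C5-O8 bond order of 0.33 at the transition state and a C4-O8 bond order of 0.22. The carbon frame shows a C7-C5 bond order of 1.52 and a C4-C7 bond order of 1.25. Is there charge on the oxygen? The calculation puts O8 with a charge of -0.64 e, beside C4 with a charge of 0.52 e and C5 with a charge of -0.14 e.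

How far has each bond come? In shares of the change, C5-O8 has made 66% of its change in bond order, and C4-O8 has made 23% of its change in bond order. On the mean of both: the two forming and breaking bonds have made 45% of their change in bond order on average. On the place of the saddle point: this is a central transition state.

The answer: a barrier of 54.4 kcal/mol in electronic energy at B3LYP-D3/TZVP in the gas phase (above the reactant as the data set optimised it on its own); a central transition state.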